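`CC[CH:6]=[N+:3]=[N-:4].CCN(C)[C:9]#[N:1]`

The ring in which the bonds change has five atoms, C6, N3, N4, N1 and C9, and they come from two molecules: `CC[CH:6]=[N+:3]=[N-:4].CCN(C)[C:9]#[N:1]>>CCN(C)[C:9]1=[N:1][N:4]=[N:3][C@@H:6]1CC`. The step drawn here, read from left to right, is a 1,3-dipolar cycloaddition of a diazo compound to a cyano group. On the left stands the diazo compound `CC[CH:6]=[N+:3]=[N-:4]`, whose chain of three atoms runs C6, N3, N4, with a formal plus charge on N3 and a formal minus charge on N4. Beside it stands `CCN(C)[C:9]#[N:1]`, in which C9 is triple-bonded to N1. On the right stands one neutral molecule, `CC[C@H:6]1[N:3]=[N:4][N:1]=[C:9]1N(C)CC`, a five-membered ring with three nitrogen atoms in a row. Two bonds form. C6-C9 is a new bond, joining the carbon of the diazo unit to the carbon of the cyano group. N4-N1 is a new bond, joining the end nitrogen of the diazo unit to the nitrogen of the cyano group. C6-N3 drops to a single bond. C9-N1, triple on the left, is a double bond on the right. N3 and N4 carry no formal charge on the product side. An ethyl group sits on C6, and C9 bears an amino nitrogen carrying an ethyl and a methyl group. In the product C6 is a stereocentre, drawn as a single enantiomer. A reaction energy here is the product side's energy less the reactant side's, taken between the separate, relaxed molecules of the two sides; the geometries, the harmonic frequencies and the energies all come from one level, B3LYP-D3(BJ)/def2-SVP in the gas phase; in this class two molecules become one; 298.15 K, every species an ideal gas at 1 atm. A correction of +18.4 kcal/mol leads from this step's reaction energy of -26.8 kcal/mol in electronic energy to -8.4 kcal/mol in free energy. +15.3 kcal/mol is the entropy term by itself: two freely moving molecules have become one, which trades translation and rotation for vibration; beside the entropy term stands +3.1 kcal/mol of zero-point energy and thermal enthalpy. Over all 22,021 computed steps in which two molecules become one, whatever their class, none larger than 28 non-hydrogen atoms, the median correction is +18.1 kcal/mol, four in five from +16.1 kcal/mol to +19.7 kcal/mol; where no class is known, add 18.1 kcal/mol to the electronic reaction energy and keep a margin of 2.0 kcal/mol. That count is mostly of cycloadditions, though, and a whole class of any kind can lie outside its margin, often at about 15 kcal/mol. Narrowed to this class (63 counted steps) the median correction is +17.2 kcal/mol and four in five fall between +15.9 kcal/mol and +17.8 kcal/mol; this step lies over that range. On a further step of the class the estimate of the reaction energy in free energy is its electronic reaction energy plus 17.2 kcal/mol, give or take 1.3 kcal/mol (how far that range reaches from its median); the two margins come from how far the corrections scatter; the error of the level itself is in neither. Here the rule by the count of molecules yields -8.7 kcal/mol and the calculation -8.4 kcal/mol: a gap of 0.3 kcal/mol, inside that rule's margin of 2.0 kcal/mol. The class's rule, worked likewise: -26.8 kcal/mol plus 17.2 kcal/mol gives -9.6 kcal/mol, 1.2 kcal/mol from the computed -8.4 kcal/mol, inside the class's margin of 1.3 kcal/mol; on this step the rule by the count of molecules is the closer of the two; a step beyond the end of the class's range that lies nearer the median can still lie inside the class's margin, which is that range's longer side.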